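How does this four-membered ring come apart, and how high is the barrier on the way?

Start with what the drawing gives you. In `C[N:2]1[C:4](=O)[CH2:1][C@H:7]1CC#N` the ring holds four atoms. Going round it you meet N2, C4, C1 and C7. N2 carries a methyl group. C4 is the carbonyl carbon, with its oxygen outside the ring. C1 is a bare methylene. C7 carries one hydrogen and a cyanomethyl group. Now look at the two products, `C[N:2]=[C:4]=O` and `[CH2:1]=[CH:7]CC#N`. The first holds N2 with its methyl group, C4 and the carbonyl oxygen. The second holds C1 and C7, with the cyanomethyl group still on C7. To get there, C1-C4 breaks and C7-N2 breaks, while N2-C4 rises to a double bond and C1-C7 rises to a double bond.

The step drawn here, read from left to right, is a [2+2] cycloreversion of a beta-lactam to an alkene and an isocyanate.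

What would one expect from these structures alone? Let me give you the reasoning of a forecaster who saw no numbers. The forecaster reasoned that a fully synchronous break of both ring bonds should be disfavoured. The forecaster expected C7-N2 to stretch first. The forecaster argued that the lone pair on N2 could push into the carbonyl, and that N2 and C4 would begin to take on isocyanate character. The forecaster thought that the substituted C7 would tolerate positive or radical-like character better than an unsubstituted methylene would. The forecaster judged that breaking C1-C4 first would leave such character on the bare C1 methylene next to the carbonyl, and that this would be less favourable. C1-C4 was expected to follow, and the two events should still be coupled in a single transition state with no discrete intermediate. The forecaster concluded that the path would run in one stage. The forecaster reasoned that a step costing energy overall should have a late transition state resembling the separating fragments. The forecaster also guessed a value for the barrier from the structures.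

Now we can walk along the path. Two conventions apply from here on. Throughout, energies are given in electronic energy at B3LYP-D3(BJ)/def2-SVP in the gas phase, unless something else is named, and a barrier is counted from the minimum at the reactant end of the path. Likewise, by bond order is meant the Wiberg bond order in the IAO basis.

Begin near the reactant end of the path and look at the two ring bonds, C1-C4 and C7-N2. At 3% of the stretch of the path in which the bonds change the electronic energy at B3LYP-D3(BJ)/def2-SVP in the gas phase is 17.9 kcal/mol above the minimum at the reactant end of the path, with C1-C4 at 1.54 Å (bond order 0.91), C7-N2 at 1.68 Å (0.88).

Where does the top of the climb lie? The transition state lies at 66% of the stretch of the path in which the bonds change. Now compare the lengths and bond orders of those same two ring bonds at that spot. At 66% of the stretch of the path in which the bonds change the electronic energy at B3LYP-D3(BJ)/def2-SVP in the gas phase is 57.1 kcal/mol above the minimum at the reactant end of the path, with C1-C4 at 1.95 Å (bond order 0.41), C7-N2 at 2.19 Å (0.22). At 66% of that stretch the path is not yet at its end: the energy there lies 45.2 kcal/mol above the minimum at the product end of the path. The calculation gives an 11.9 kcal/mol reaction energy in electronic energy between the minima at the two ends of the path at B3LYP-D3(BJ)/def2-SVP in the gas phase.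

How high is the top of the climb, then? The saddle point carries a barrier of 57.1 kcal/mol in electronic energy above the minimum at the reactant end of the path at B3LYP-D3(BJ)/def2-SVP in the gas phase. Beside it stands a barrier of 59.7 kcal/mol in electronic energy above the minimum at the reactant end of the path at ωB97M-V/def2-TZVP//B3LYP-D3(BJ)/def2-SVP in the gas phase. The blind forecast of 56.0 kcal/mol for the barrier in electronic energy above the minimum at the reactant end of the path at B3LYP-D3(BJ)/def2-SVP in the gas phase was 1.1 kcal/mol too low, which counts as a hit.

Next, consider the shape of the whole profile. On that point, the blind forecast that the path would run in one stage holds: the path has a single stage. The forecast that the transition state would be late holds: judged by how far the bond changes have come, the transition state is late.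

Do the two ring bonds change together, or one after the other? Take each bond in turn. C7-N2 reaches half of its change at 48% of the stretch of the path in which the bonds change. C1-C4 reaches half of its change at 63% of that stretch. At the saddle point itself, C7-N2 is further along than C1-C4 at the transition state. Turning to the sequence, the blind forecast that C7-N2 would change before C1-C4 along the path has the numbers leaning in its favour: they put C7-N2 ahead, though not by enough on every measure for a firm call.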